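The reaction as drawn is `Clc1cccc([C:6]([CH:8]=[C:3]=[O:5])=[O:10])c1.CO[C:1]#[CH:9]>>CO[c:1]1[o:10][c:6](-c2cccc(Cl)c2)[cH:8][c:3](=[O:5])[cH:9]1`. In the ketene, C3 holds O5 by a double bond and C8 by another. C8 carries one hydrogen and is joined to C6. C6 is a ketone carbon, with O10 doubly bonded to it and a phenyl ring on its other side; that ring bears a chlorine in the meta position. In the alkyne, C1 and C9 are the two ends of a triple bond. C1 carries the methoxy group, and C9 carries a hydrogen. As drawn, from left to right, this step is a [4+2] cycloaddition of an alpha-oxoketene with an alkyne to a 4H-pyran-4-one.

Two bonds form. O10-C1 joins the ketone oxygen to the carbon with the methoxy group, and C3-C9 joins the ketene carbon to the alkyne carbon with the hydrogen. O10, C6, C8, C3, C9 and C1 then make up a ring of six atoms. In that ring, C1-C9 lies between the two new bonds, O10 sits between C1 and C6, and C3 sits between C8 and C9. C1 keeps the methoxy group, C6 keeps the chlorinated phenyl ring, and O5 stays on C3 as a carbonyl oxygen. As drawn, C6-C8 rises to a double bond, while O10-C6 and C8-C3 each drop to a single bond and C1-C9 drops from a triple to a double bond.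

Those are the structures; the rest needs the calculation. From here on, energies are given in electronic energy at B3LYP-D3(BJ)/def2-SVP in the gas phase, unless something else is named, and a barrier is counted from the complex of the two partners. In the same way, by bond order is meant the Wiberg bond order in the IAO basis, by charge the IAO charge.

The path has a single stage. Where on the path does the transition state lie? The transition state lies at 17% of the stretch of the path in which the bonds change. Judged by how far the bond changes have come, the transition state is early.

How high does the path climb at that transition state? The climb comes out as a barrier in electronic energy above the complex of the two partners at B3LYP-D3(BJ)/def2-SVP in the gas phase that comes to 9.2 kcal/mol. Beside it stands a barrier in electronic energy above the complex of the two partners at ωB97M-V/def2-TZVP//B3LYP-D3(BJ)/def2-SVP in the gas phase that comes to 14.0 kcal/mol.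

Each of C1 and C9 takes on a new neighbour: C9 bonds to C3, and C1 bonds to O10. Do the two bonds change together or one after the other? Along the path C3-C9 changes before O10-C1. C3-C9 reaches half of its change at 30% of the stretch of the path in which the bonds change, and O10-C1 reaches half of its change at 72% of that stretch.

How far apart do C3 and C9 stand, and O10 and C1, once the path is past the transition state? 25% into the stretch of the path in which the bonds change, the electronic energy at B3LYP-D3(BJ)/def2-SVP in the gas phase stands at 8.6 kcal/mol above the complex of the two partners; O10-C1 is 2.62 Å long (bond order 0.04), C3-C9 is 1.94 Å long (0.45).

The next atoms to look at are O10 and C1, the pair that closes the ring. How far apart do they stand toward the close of the stretch? 99% into that stretch the energy stands at -46.3 kcal/mol; O10-C1 is 1.46 Å long (bond order 0.97), C3-C9 is 1.47 Å long (1.07).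

The point at 99% of that stretch is not the path's end: its energy stands 21.3 kcal/mol above the minimum at the product end of the path. The step has a reaction energy of -67.6 kcal/mol in electronic energy between the minima at the two ends of the path at B3LYP-D3(BJ)/def2-SVP in the gas phase.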